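The bonds to be made and broken, by atom label, stand in the drawing: `[CH:6]#[N+:1][O-:4].c1coc([C:8]#[N:7])n1>>c1coc(-[c:8]2[o:4][n:1][cH:6][n:7]2)n1`. As drawn, from left to right, this step is a 1,3-dipolar cycloaddition of a nitrile oxide to a cyano group.

Two bonds form: C6-N7 joins the carbon of the nitrile oxide to the nitrogen of the cyano group, and O4-C8 joins the oxygen of the nitrile oxide to the carbon of the cyano group. The drawing marks no bond as broken. The nitrile oxide `[CH:6]#[N+:1][O-:4]` is the parent of its kind: C6 bears one hydrogen and a triple bond to N1, and N1, with a formal positive charge, is bonded to O4, with a formal negative charge. In `[N:7]#[C:8]c1ncco1`, an oxazole ring carries the cyano group through C8 on the ring carbon that stands between the ring oxygen and the ring nitrogen. The product `c1coc(-[c:8]2[n:7][cH:6][n:1][o:4]2)n1` is neutral at every atom and holds a new five-membered oxadiazole ring, running C8, O4, N1, C6, N7 and back to C8. The triple bonds C6-N1 and N7-C8 of the drawn reactants are both ring bonds of it.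

Barriers are told in electronic energy, at B3LYP-D3(BJ)/def2-SVP; a barrier is counted from the separated molecules; the geometries are those optimised in the gas phase, and a solvent model enters by single-point energies on them. This step's barrier stands at 12.6 kcal/mol in the gas phase and at 15.3 kcal/mol in a conductor-like polarizable continuum model of acetonitrile, and the shift is +2.7 kcal/mol. Across the 66 steps counted in this class, the shift of the barrier has +3.7 kcal/mol as its median and +2.7 kcal/mol to +5.1 kcal/mol as the span of eight in ten; this step, itself counted, lies at the lower edge of that span. Where a further step of this class comes in, its barrier in the gas phase plus 3.7 kcal/mol stands for the one in the conductor-like model of acetonitrile, in most cases within 1.4 kcal/mol, the farthest that the span runs from its median; the margin is on the shift alone, not on how true the continuum model is. Carried out on this step, the rule gives 12.6 kcal/mol plus 3.7 kcal/mol, that is 16.3 kcal/mol, beside 15.3 kcal/mol computed in the conductor-like model of acetonitrile, so that 1.0 kcal/mol lies between the two, inside the margin; the barrier in the gas phase, left as it is, lies 2.7 kcal/mol from the value computed in the conductor-like model of acetonitrile.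

How often such an estimate holds was counted on some computed cases of the class; for further cases it may hold less often.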